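`C[C:7]#[CH:5].COC(=O)C[S:8][OH:1]`

A methyl group sits on C7, the inner carbon of the alkyne, and a single hydrogen on C5, its terminal carbon. On the other molecule, S8 carries the hydroxyl oxygen O1 and a methylene group, and that methylene leads on to the ester group. The reaction as drawn is `C[C:7]#[CH:5].COC(=O)C[S:8][OH:1]>>COC(=O)C[S@:8](/[CH:5]=[CH:7]/C)=[O:1]`. Partner A is `[CH:5]#[C:7]C`, which bears C5 and C7, and partner B is `COC(=O)C[S:8][OH:1]`, which bears O1, S8 and H1. As drawn, from left to right, this step is a syn addition of a sulfenic acid to an alkyne over five centres, giving the vinyl sulfoxide.

Three drawn bonds are at stake: C7-H1 and C5-S8 form, and O1-H1 breaks. H1 therefore moves from oxygen to the inner alkyne carbon, while sulfur takes the terminal one. O1 stays on S8 and ends as the sulfoxide oxygen. C7-C5 is drawn triple on the left and double on the right, and O1-S8 goes from single to double. In the drawn alkene the methyl group stands trans to S8, which places H1 cis to S8, and S8 itself is drawn as a stereocentre.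

By bond order is meant the Wiberg bond order in the IAO basis, by charge the IAO charge, at B3LYP-D3(BJ)/def2-SVP. Does H1 leave O1 and reach C7 as one movement? How long are the three bonds at the saddle point, and how far has each come? Which partner gives up electrons? What does it cost to bend each partner into shape, how high is the barrier, and where does the step end?

The optimised saddle point has C7-H1 at 1.41 Å and C5-S8 at 2.37 Å and O1-H1 at 1.19 Å at the transition state. For scale, the reactant side offers O1-H1 at 0.98 Å at the reactant end of the path. The new bonds end as C7-H1 at 1.10 Å at the product end of the path and C5-S8 at 1.81 Å. Bond by bond, C7-H1 stands at 40% of its change in bond order at the transition state, C5-S8 stands at 44% of its change in bond order and O1-H1 stands at 41% of its change in bond order. The three forming and breaking bonds have made 42% of their change in bond order on average, and this is a central transition state. O1-H1 and C7-H1 are about equally far along at the transition state, and along the path O1-H1 and C7-H1 change together. Along the path the bonds change in one stage.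

And the electrons? Partner B has given up 0.14 e of charge at the transition state, and partner A has taken up 0.14 e of charge at the transition state.

For the energies, unless something else is named, barriers are counted from the complex of the two partners and given in free energy (harmonic, 1 atm), in the gas phase, at ωB97M-V/def2-TZVP//B3LYP-D3(BJ)/def2-SVP. In the calculation, on the geometries optimised at B3LYP-D3(BJ)/def2-SVP, the saddle point's and those of the minima on both sides, the barrier in free energy (harmonic, 1 atm) above the complex of the two partners in the gas phase comes to 22.4 kcal/mol at B3LYP-D3(BJ)/def2-SVP, 22.1 kcal/mol at B3LYP-D3(BJ)/def2-TZVP, 29.4 kcal/mol at M06-2X/6-311+G(d,p), 19.6 kcal/mol at PBE0-D3(BJ)/def2-SVP and 26.2 kcal/mol at ωB97M-V/def2-TZVP. As for the bending, the electronic distortion energy of partner A at B3LYP-D3(BJ)/def2-SVP in the gas phase, 18.5 kcal/mol, is smaller than that of partner B, 26.8 kcal/mol. Set against these costs stands an electronic interaction energy of -31.5 kcal/mol between the two distorted partners at the transition state at B3LYP-D3(BJ)/def2-SVP in the gas phase. The path closes with a reaction energy that comes to -15.7 kcal/mol between the minima at the two ends of the path, in free energy (harmonic, 1 atm) at ωB97M-V/def2-TZVP//B3LYP-D3(BJ)/def2-SVP in the gas phase.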